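Draw the two reactions side by side and one spot differs. The peracid is the same in both, `N#Cc1ccc(C(=O)OO)cc1`, with a cyano group on the ring opposite the peracid group. Its partner is `C=C` in the hydrogen member and `C=CC` in the methyl member. With the atoms labelled, the hydrogen member runs `[CH2:7]=[CH2:2].N#Cc1ccc([C:10](=[O:9])[O:6][OH:1])cc1>>[CH2:7]1[CH2:2][O:1]1.N#Cc1ccc([C:10]([OH:9])=[O:6])cc1`. C7-O1 and C2-O1 form and the ring closes, while O1-O6 and O1-H1 break and H1-O9 forms. C2 carries a hydrogen in one member and a methyl group in the other, so the change sits right on an atom that gains a bond to oxygen.

The forecaster reasoned that the peracid would act as the electrophile. It reasoned that a methyl group would feed electron density into the pi bond and raise the energy of its occupied orbital. The forecaster judged this would be the main factor in an oxygen transfer of this kind, and it expected the methyl member to have the lower barrier. The forecaster expected the gap to be the typical increment for a single alkyl group.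

The level is ωB97M-V/def2-TZVP//B3LYP-D3(BJ)/def2-SVP in the gas phase and the energies are given in electronic energy, unless something else is named; a barrier is counted from the separated molecules. The blind forecast that the methyl member would have the lower barrier holds: the barrier in electronic energy above the separated molecules at ωB97M-V/def2-TZVP//B3LYP-D3(BJ)/def2-SVP in the gas phase for the methyl member, 21.0 kcal/mol, is lower than that for the hydrogen member, 23.4 kcal/mol. As for the size of the gap, the blind forecast of 2.0 kcal/mol for the gap by which the methyl member would lie below the other, both barriers taken in electronic energy above the separated molecules at ωB97M-V/def2-TZVP//B3LYP-D3(BJ)/def2-SVP in the gas phase, came out 0.4 kcal/mol too small, which counts as a hit. Going from hydrogen to methyl on C2, the barrier in electronic energy above the separated molecules at ωB97M-V/def2-TZVP//B3LYP-D3(BJ)/def2-SVP in the gas phase of the methyl member lies 2.4 kcal/mol below that of the hydrogen member.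

Now the transition states, bond by bond. The bond orders are of Wiberg's kind, in the IAO basis, at B3LYP-D3(BJ)/def2-SVP. The group in question stands on C2. The next bonds to ask about are C2-O1 and C7-O1. C7-O1 and C2-O1 are about equally far along at the transition state of the hydrogen member, and at the transition state of the methyl member, C7-O1 and C2-O1 are about equally far along.

The hydrogen transfer comes in here, with C7-O1 as the yardstick. At the transition state of the hydrogen member, H1-O9 is less advanced than C7-O1, and at the transition state of the hydrogen member, C7-O1 is further along than O1-H1. At the transition state of the methyl member, C7-O1 is further along than H1-O9, and at the transition state of the methyl member, C7-O1 is further along than O1-H1.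

Then O1-O6, the bond that breaks to release the oxygen. At the transition state of the hydrogen member, O1-O6 is further along than H1-O9, and at the transition state of the hydrogen member, O1-H1 is less advanced than O1-O6. At the transition state of the methyl member, H1-O9 is less advanced than O1-O6, and O1-O6 is further along than O1-H1 at the transition state of the methyl member.

Setting the two members side by side, the two members are about the same in the mean share of their change in bond order that the several forming and breaking bonds have made, the share of its change in bond order that C7-O1 has made, the share of its change in bond order that C2-O1 has made, the share of its change in bond order that H1-O9 has made, the share of its change in bond order that O1-H1 has made, the share of its change in bond order that O1-O6 has made and the synchronicity, all at the transition state. The transition state is early in both members.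

At the far end of the step, the reaction energy in electronic energy between the separate, relaxed molecules of the two sides at ωB97M-V/def2-TZVP//B3LYP-D3(BJ)/def2-SVP in the gas phase for the hydrogen member, -49.3 kcal/mol, is higher than that for the methyl member, -51.2 kcal/mol. For a second look at the barriers, the barrier in electronic energy above the separated molecules at B3LYP-D3(BJ)/def2-SVP in the gas phase for the hydrogen member, 13.6 kcal/mol, is higher than that for the methyl member, 10.7 kcal/mol.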